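The groups on the reacting atoms can be read straight off the drawing `Fc1ccccc1[C:4]([CH:2]=[CH2:1])=[N+:3]=[N-:6]>>Fc1ccccc1[C:4]1=[CH:2][CH2:1][N:6]=[N:3]1`. C4 carries a phenyl ring, and that ring has a fluorine on the carbon ortho to the bond to C4. C2 carries one hydrogen. C1 is a methylene end with two hydrogens. N3 and N6 carry no substituent at all: N3 is bound to C4, and N6 is the terminal atom of the chain.

What, then, are the two molecules? The reactant `[CH2:1]=[CH:2][C:4](=[N+:3]=[N-:6])c1ccccc1F` is an open chain in which the five reacting atoms run in the sequence C1, C2, C4, N3, N6, with a vinyl group and the fluorophenyl ring both on the diazo carbon C4. It has formal charges as drawn, plus on N3 and minus on N6. The product `Fc1ccccc1C1=CCN=N1` has a five-membered ring of three carbons and two nitrogens, and it has no formal charges.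

As drawn, from left to right, this step is a 1,5-electrocyclisation of a vinyldiazo compound to a 3H-pyrazole.

Which bonds change between these two structures? The one new bond is C1-N6, and it joins the two ends of the chain, so a ring closes. C2-C4 rises to a double bond. C1-C2 drops to a single bond, and so does C4-N3. N3-N6 is drawn as a double bond in both structures, so the drawing alone gives no change for it. No bond is marked as breaking, and no hydrogen moves: the atoms of the chain keep their sequence, and the only new connection is the one between its ends.

Where do the substituents end up? The fluorophenyl ring stays on C4 and lies outside the new ring. C4 is now a ring carbon, bound to C2 by the double bond and also bound to N3. C2 keeps its one hydrogen. C1 keeps its two hydrogens and stands as the ring methylene between C2 and N6.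

A path was followed from the saddle point down to both ends, to the open chain on one side and the ring on the other. How much of C1-N6 is there at the saddle point?

Counted from the minimum at the reactant end of the path, the energies are electronic, at B3LYP-D3(BJ)/def2-SVP in the gas phase; how far a bond has come is measured by the share made of its change in Wiberg bond order from end to end of the path. The step has a barrier of 22.2 kcal/mol and a reaction energy of -11.0 kcal/mol. The saddle point has C1-N6 at 2.21 Å (bond order 0.43). The forming bond has come 38% of its way at the saddle point; the 58 steps of its class computed alike show a median of 41%, eight of ten between 38% and 43%: this step lies at the lower edge of that span. These steps split at their median reaction energy, -2.4 kcal/mol: the half with the lower reaction energies has its saddle points at a median of 40%, the other half at 42%: in this class the bonds have come less far at the saddle points of the steps with the lower reaction energies; this step is of the half with the lower reaction energies. Its class beside two others computed alike, in the order of their median reaction energies; each gives that median and the median of how far the bonds have come at the saddle points: 120 steps of the kind an epoxidation of an alkene by a peracid (the Prilezhaev reaction): -52.6 kcal/mol, 28%; 434 steps of the kind a 1,3-dipolar cycloaddition of an azide to an alkene: -21.0 kcal/mol, 35%; this step's own class, 58 steps: -2.4 kcal/mol, 41%. At the more reliable ωB97M-V/def2-TZVP the median reaction energy for this step's class would be about -9 kcal/mol in place of -2.4 kcal/mol.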